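What changes between the two sides of this reaction, atom by atom?

Start with the groups on the reacting atoms, and read them off the drawing: `CC(=O)[N-:9][N+:6](C)=[CH2:5].CCO[C:4]#[CH:3]>>CCO[C:4]1=[CH:3][N:9](C(C)=O)[N:6](C)[CH2:5]1`. As drawn, from left to right, this step is a 1,3-dipolar cycloaddition of an azomethine imine to an alkyne.

The azomethine imine runs through three atoms in a row. C5 is a methylene end, with two hydrogens and a double bond to N6. N6 bears a methyl group and the formal positive charge. N9 bears an acetyl group and the formal negative charge. In the alkyne, C4 bears an ethoxy group through its oxygen, and C3, at the other end of the triple bond, bears one hydrogen. On the right stands one neutral molecule with a ring of five atoms: C4, C3, N9, N6 and C5, in that order. Two bonds are new there. C5-C4 forms between the methylene carbon and the carbon with the ethoxy group, and N9-C3 forms between the nitrogen with the acetyl group and the alkyne carbon with the hydrogen. None is gone outright: C5-N6 drops to a single bond, and the formal charges on N6 and N9 are gone. C4-C3, triple in the alkyne, is a double bond in the ring.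

The energies are electronic, in the gas phase; each reaction energy is taken between the separate, relaxed molecules of the two sides; both levels are run on one set of geometries, from B3LYP-D3(BJ)/def2-SVP. For this step the calculation gives a reaction energy of -71.2 kcal/mol at B3LYP-D3(BJ)/def2-SVP and of -70.6 kcal/mol at ωB97M-V/def2-TZVP: the reaction energy shifts by +0.6 kcal/mol. In this class, with 137 steps counted, the same change of level shifts the reaction energy by +1.7 kcal/mol in the median, by +0.7 kcal/mol to +2.8 kcal/mol in eight of ten; among those counted, this step lies under that span. As to a further step of the class, the reaction energy at ωB97M-V/def2-TZVP is estimated as the one at B3LYP-D3(BJ)/def2-SVP plus 1.7 kcal/mol; the margin is 1.1 kcal/mol (how far the span above reaches from its median); it is the shift's spread that the margin measures: how near either level comes to the true value is another matter. On this step: -71.2 kcal/mol plus 1.7 kcal/mol gives -69.5 kcal/mol, against -70.6 kcal/mol at ωB97M-V/def2-TZVP, 1.1 kcal/mol away, inside the margin; a step beyond the span's end nearer the median can still lie inside the margin, which is the span's longer side.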